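Put yourself in the forecaster's seat, with nothing but the drawing in front of you. The forecaster thought at once of a shift in which two allyl-type halves trade their link. Let us check what the drawing itself says before we follow that thought any further.

The molecule is `Oc1ccc([C:2]([CH2:3][CH2:1][CH:6]=[CH2:5])=[CH2:8])cc1`. The hydroxyphenyl group stands on C2. C2 carries a double bond to C8 and a single bond to C3. C3 is joined to C1, C1 to C6, and C6 carries a double bond to C5. What has to happen? C1-C3 breaks. C5-C8 forms. C3-C2 rises to a double bond, and C2-C8 drops to a single bond. C6-C1 rises to a double bond, and C5-C6 drops to a single bond. Write the result down and you get `Oc1ccc([C:2](=[CH2:3])[CH2:8][CH2:5][CH:6]=[CH2:1])cc1`. Take the labels away and you read `C=CCCC(=C)c1ccc(O)cc1`, the same molecule that you started from.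

What did the forecaster make of that? The forecaster reasoned that a reaction whose product is its own reactant should have its transition state midway between the two ends. It expected a chair in which both halves would be placed alike, so that the breaking bond and the forming bond would be equal in length.

How tight should that midpoint be? The forecaster pictured the six reacting carbons as a partly made cyclohexane ring, with radical-like character expected on C2 and on C6. It reasoned that the aryl group on C2 could spread that character out, and that the hydroxy group would help a little. It expected this to pull the two partial bonds in, to something shorter than in a hexadiene that bears no substituent. It thought that the same stabilisation should take something off the barrier of that parent compound.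

Now to the calculation, and geometry comes before energy. The reacting atoms form a ring of six atoms in a chair. Start with the bond that is being made. The optimised saddle point has C5-C8 at 1.80 Å at the transition state, on the way to C5-C8 at 1.54 Å at the product end of the path. On this length, the blind forecast of 1.90 Å for C5-C8 at the transition state came out 0.10 Å too long, which counts as a hit.

And the bond that is being given up? It sets out as C1-C3 at 1.54 Å at the reactant end of the path, and the saddle point shows C1-C3 at 1.79 Å at the transition state. The forecast of 1.90 Å for C1-C3 came out 0.11 Å too long, which counts as a hit.

Lengths are one way to ask how far a bond has come; bond orders are another. A word on what they mean here: bond orders are Wiberg bond orders in the IAO basis and charges are IAO charges, at B3LYP-D3(BJ)/def2-SVP. At the saddle point you find C5-C8 with a bond order of 0.67 at the transition state and C1-C3 with a bond order of 0.68. Counted as progress, C5-C8 has made 68% of its change in bond order, while C1-C3 has made 31% of its change in bond order. For the pair, the two forming and breaking bonds have made 49% of their change in bond order on average. Where does that place the saddle point along the path? The blind forecast that the transition state would be central holds: this is a central transition state.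

That leaves the energies, and you need the convention once: what follows is electronic energy at ωB97M-V/def2-TZVP on geometries from B3LYP-D3(BJ)/def2-SVP in the gas phase wherever nothing else is named, with each barrier counted from the minimum at the reactant end of the path. How do the two ends of the path compare? Between them the calculation gives a reaction energy of -0.1 kcal/mol in electronic energy between the minima at the two ends of the path at ωB97M-V/def2-TZVP//B3LYP-D3(BJ)/def2-SVP in the gas phase. How high is the climb to the chair? It comes out as a barrier in electronic energy above the minimum at the reactant end of the path at ωB97M-V/def2-TZVP//B3LYP-D3(BJ)/def2-SVP in the gas phase that comes to 36.8 kcal/mol. For the height of the climb, the blind forecast of 29.0 kcal/mol for the barrier in electronic energy above the minimum at the reactant end of the path at ωB97M-V/def2-TZVP//B3LYP-D3(BJ)/def2-SVP in the gas phase came out 7.8 kcal/mol too low.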